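`COc1ccc([C:4]#[N+:6][S-:2])cc1.C[C:8]#[C:9]Br`

Start with the groups on the reacting carbons. C4 carries a benzene ring with a methoxy group para to it, while C8 of the alkyne carries a methyl group and C9 carries a bromine atom: `COc1ccc([C:4]#[N+:6][S-:2])cc1.C[C:8]#[C:9]Br>>COc1ccc(-[c:4]2[n:6][s:2][c:8](C)[c:9]2Br)cc1`. As drawn, from left to right, this step is a 1,3-dipolar cycloaddition of a nitrile sulfide to an alkyne.

The nitrile sulfide `COc1ccc([C:4]#[N+:6][S-:2])cc1` offers a chain of three atoms, C4, N6 and S2. C4 is joined to N6 by a triple bond, and N6 is joined to S2. As drawn, N6 has the positive formal charge and S2 the negative one. N6 and S2 carry no other group, and the benzene ring is the only substituent on the chain, at the carbon end.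

The alkyne `C[C:8]#[C:9]Br` is a small molecule: a triple bond between C8 and C9, with the methyl group at one end and the bromine at the other. Neither alkyne carbon has a hydrogen on it.

Two new bonds form between the two molecules, and no bond breaks as drawn. C4-C9 joins the carbon with the benzene ring to the carbon with the bromine. S2-C8 joins the sulfur to the carbon with the methyl group. C4-N6 and C9-C8, both triple bonds as drawn in the reactants, end up as bonds of a ring.

The product `COc1ccc(-[c:4]2[n:6][s:2][c:8](C)[c:9]2Br)cc1` is an isothiazole, a five-membered ring made of S2, N6, C4, C9 and C8. In it C4 bears the methoxyphenyl group, C9 the bromine and C8 the methyl group, and the formal charges on N6 and S2 are gone.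

Gas phase, electronic energies, barriers from the separated molecules; the geometries come from B3LYP-D3(BJ)/def2-SVP. This step's barrier reads 18.7 kcal/mol at B3LYP/def2-SVP and 9.2 kcal/mol at B3LYP-D3(BJ)/def2-SVP, a move by -9.5 kcal/mol. Its class, 298 steps computed alike, has a median of -8.1 kcal/mol for that change, with eight of ten from -10.0 kcal/mol to -6.1 kcal/mol: this step lies inside that span. What to allow for on a next step of this class computed alike: 2.0 kcal/mol around the barrier at B3LYP/def2-SVP with the class's median added, as in eight of ten or more of these steps. This step's own sum, 10.6 kcal/mol, misses its barrier at B3LYP-D3(BJ)/def2-SVP by 1.4 kcal/mol: within the allowance.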